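Reading `COc1cccc([C:1]#[N+:9][N-:2]/[C:6](OC)=[N:3]/C)c1>>COc1cccc(-[c:1]2[n:3](C)[c:6](OC)[n:2][n:9]2)c1`, the one bond to be made is C1-N3, and there is no bond to be broken outright. As drawn, from left to right, this step is a ring closure of an N-imidoyl nitrile imine to a 4H-1,2,4-triazole. The reactant, `C/[N:3]=[C:6](/[N-:2][N+:9]#[C:1]c1cccc(OC)c1)OC`, is an open chain of five heavy atoms in the order C1, N9, N2, C6, N3, and the two ends of that chain are the atoms that have to meet. C1 is triply bonded to N9, which carries the formal positive charge, and N9 is singly bonded to N2, which carries the formal negative charge. C1 has one other neighbour, a benzene ring with a methoxy group in the meta position. From N2 a single bond runs to C6, and C6 is doubly bonded to N3. C6 also carries a methoxy group of its own, and N3 carries a methyl group. With the ring of the product written in localised bonds, C1-N9 goes from a triple bond to a double bond, N2-C6 rises to a double bond, and C6-N3 drops to a single bond. New in `COc1cccc(-[c:1]2[n:9][n:2][c:6](OC)[n:3]2C)c1` is a five-membered ring of C1, N3, C6, N2 and N9, closed by C1-N3 and free of formal charges; N3 now bears the methyl group and two ring carbons, and C1 bears the benzene ring and two ring nitrogens. On geometries from B3LYP-D3(BJ)/def2-SVP throughout: electronic energies in the gas phase, with barriers from the reactant at its lowest located minimum. This step's barrier reads 5.6 kcal/mol at B3LYP-D3(BJ)/def2-SVP and 5.7 kcal/mol at B3LYP-D3(BJ)/def2-TZVP, a move by +0.1 kcal/mol. That move has a median of -0.2 kcal/mol in its class (65 steps computed alike) and runs from -0.5 kcal/mol to +0.2 kcal/mol in eight of ten: this step lies inside that span. At -0.2 kcal/mol the class's median move adds little, so the allowance matters most; the barrier at B3LYP-D3(BJ)/def2-TZVP of a next step computed alike is estimated by its barrier at B3LYP-D3(BJ)/def2-SVP with the class's median added, give or take 0.4 kcal/mol: eight of ten or more of the steps counted came within the allowance. Left as they are, this step's two barriers are 0.1 kcal/mol apart; the sum with the median, 5.4 kcal/mol, is 0.3 kcal/mol off, within the allowance; for this one step adding the median widens the miss. This step is one of the 65 steps counted.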